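A: Take the groups around the reacting atoms in `CO[C:3]1=[C:9](C)[C@H:7]2[C:5](C)=[CH:8][C@@H:11]1[O:2][C:1]2=O>>CO[c:3]1[cH:11][cH:8][c:5](C)[cH:7][c:9]1C.O=[C:1]=[O:2]`. C7 carries a hydrogen and stands next to C9, which bears a methyl group, and next to C5, which bears another methyl group. C11 carries a hydrogen too; beside it sit C8, with its own hydrogen, and C3, which bears the methoxy group.

B: And the bridge between C7 and C11?

A: Two atoms, C1 and O2. C1 is a carbonyl carbon bonded to C7, O2 is the ring oxygen bonded to C11, and the two are bonded to each other.

B: What must break?

A: Two bonds break: C7-C1 and C11-O2. The bridge leaves with its carbonyl oxygen as `O=C=O`, and the six-membered ring of C3, C9, C7, C5, C8 and C11 remains as `COc1ccc(C)cc1C`, with the methoxy group and both methyl groups still in place.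

A: The step drawn here, read from left to right, is a retro-Diels-Alder loss of carbon dioxide from the bicyclic adduct of a 2-pyrone and an alkyne.

B: What is open, then? How high is the saddle point of this step, and how far does that number differ from one level of theory to the next? And how much energy separates the two sides at each level?

A: The saddle point and the minima on both sides were optimised at B3LYP-D3(BJ)/def2-SVP, in the gas phase, and each other level here is a single point on those geometries. What follows is electronic energy at B3LYP-D3(BJ)/def2-SVP in the gas phase wherever nothing else is named, with each barrier counted from the reactant at its lowest located minimum.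

B: Begin there. How high is the barrier?

A: The calculation finds a 14.4 kcal/mol barrier above the reactant at its lowest located minimum, in electronic energy at B3LYP-D3(BJ)/def2-SVP in the gas phase.

B: And the single points?

A: The first of them yields a 14.8 kcal/mol barrier above the reactant at its lowest located minimum, in electronic energy at B3LYP/def2-SVP//B3LYP-D3(BJ)/def2-SVP in the gas phase. Then comes a 20.9 kcal/mol barrier above the reactant at its lowest located minimum, in electronic energy at M06-2X/6-31G(d)//B3LYP-D3(BJ)/def2-SVP in the gas phase. The third single point has a 17.7 kcal/mol barrier above the reactant at its lowest located minimum, in electronic energy at ωB97X-D/6-311+G(d,p)//B3LYP-D3(BJ)/def2-SVP in the gas phase.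

B: Now the two sides of the step. How much energy lies between the bicyclic reactant and the pair of products?

A: The level of the geometries has a reaction energy between the separate, relaxed molecules of the two sides, in electronic energy at B3LYP-D3(BJ)/def2-SVP in the gas phase that comes to -47.2 kcal/mol. The first single point yields a reaction energy between the separate, relaxed molecules of the two sides, in electronic energy at B3LYP/def2-SVP//B3LYP-D3(BJ)/def2-SVP in the gas phase that comes to -52.9 kcal/mol. Next stands a reaction energy between the separate, relaxed molecules of the two sides, in electronic energy at M06-2X/6-31G(d)//B3LYP-D3(BJ)/def2-SVP in the gas phase that comes to -41.6 kcal/mol. The third single point has a reaction energy between the separate, relaxed molecules of the two sides, in electronic energy at ωB97X-D/6-311+G(d,p)//B3LYP-D3(BJ)/def2-SVP in the gas phase that comes to -46.4 kcal/mol.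

B: Back to the barrier. Against the level of the geometries, what is the shift at each of the others, in the same order?

A: Take the dispersion term: at B3LYP-D3(BJ)/def2-SVP, in electronic energy, the D3(BJ) dispersion term moves the barrier, counted from the reactant at its lowest located minimum, by 0.4 kcal/mol, which counts as about the same.

B: And the next level in line?

A: Here, in electronic energy in the gas phase, the change from B3LYP-D3(BJ)/def2-SVP to M06-2X/6-31G(d)//B3LYP-D3(BJ)/def2-SVP raises the barrier, counted from the reactant at its lowest located minimum, by 6.5 kcal/mol.

B: The third?

A: For that one, in electronic energy in the gas phase, the change from B3LYP-D3(BJ)/def2-SVP to ωB97X-D/6-311+G(d,p)//B3LYP-D3(BJ)/def2-SVP raises the barrier, counted from the reactant at its lowest located minimum, by 3.3 kcal/mol.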